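The forecaster thought of one thing on seeing the structures: the arrow that joins them. I write it out: `c1ccc([C:8]#[N+:3][S-:7])cc1.C/[CH:1]=[CH:2]/CC#N>>C[C@H:1]1[S:7][N:3]=[C:8](c2ccccc2)[C@@H:2]1CC#N`. As drawn, from left to right, this step is a 1,3-dipolar cycloaddition of a nitrile sulfide to an alkene. Partner A is `[S-:7][N+:3]#[C:8]c1ccccc1`, which bears N3, S7 and C8, and partner B is `C/[CH:1]=[CH:2]/CC#N`, which bears C1 and C2.

I read the drawing before going on. In partner A, C8 carries the phenyl ring and is bound to N3. N3 is bound to S7. S7 and C8 are the two ends of that chain. In partner B, C1 carries a methyl group and C2 carries a cyanomethyl group. C1 and C2 share the double bond. C8-C2 forms. S7-C1 forms. C2-C1 drops to a single bond, and C8-N3 drops from a triple to a double bond. The product holds a five-membered ring. That much is certain from the drawing alone.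

Now the reasoning from the structures. The forecaster reasoned that both new bonds would form in a single step. It reasoned that the saddle point should sit roughly midway between reactants and product. The forecaster thought that carbon-carbon overlap would be tight. It argued that a large third-row atom like sulfur would keep its forming bond longer in absolute terms. It guessed a definite length for each forming bond. The forecaster judged nitrile sulfides to be reactive dipoles with a small gap between their frontier orbitals. It reasoned that distorting a trans-dialkyl alkene should carry a small penalty. It guessed a barrier from those two thoughts.

I leave the reasoning there and go to the calculation. I want the saddle point before anything else. The calculation finds one with a single imaginary frequency of 375i cm-1.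

Next I measure the carbon-carbon bond. The optimised structure has C8-C2 at 2.24 Å at the transition state. The forecast of 2.20 Å for C8-C2 turned out 0.04 Å too short, which counts as a hit.

The sulfur end comes next. Here the same structure holds S7-C1 at 2.69 Å. The forecast of 2.50 Å for S7-C1 turned out 0.19 Å too short.

For scale, I look at where the path stops. The ring there has C8-C2 at 1.53 Å at the product end of the path and S7-C1 at 1.86 Å.

Energies come now, and I fix the setting before I use one. The setting, unless another is named: electronic energy, PBE0-D3(BJ)/def2-TZVP//B3LYP-D3(BJ)/def2-SVP, the gas phase, with a barrier measured from the complex of the two partners. The step as a whole comes to a reaction energy of -41.1 kcal/mol in electronic energy between the minima at the two ends of the path at PBE0-D3(BJ)/def2-TZVP//B3LYP-D3(BJ)/def2-SVP in the gas phase.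

I pull the saddle point apart into its two partners. The 16.4 kcal/mol of electronic energy to distort partner A, the 9.3 kcal/mol of electronic energy to distort partner B and the electronic interaction energy of -19.4 kcal/mol between them add up to the barrier of 6.3 kcal/mol in electronic energy above the separated molecules at B3LYP-D3(BJ)/def2-SVP in the gas phase.

One height is still open. The climb I care about comes out as a barrier that comes to 15.6 kcal/mol in electronic energy above the complex of the two partners at PBE0-D3(BJ)/def2-TZVP//B3LYP-D3(BJ)/def2-SVP in the gas phase. The blind forecast of 16.0 kcal/mol for the barrier in electronic energy above the complex of the two partners at PBE0-D3(BJ)/def2-TZVP//B3LYP-D3(BJ)/def2-SVP in the gas phase turned out 0.4 kcal/mol too high, which counts as a hit.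

I compare the frontier orbitals next. The gap from the HOMO of partner A to the LUMO of partner B at B3LYP-D3(BJ)/def2-SVP, 5.8 eV, is larger than the gap from the HOMO of partner B to the LUMO of partner A at B3LYP-D3(BJ)/def2-SVP, 5.3 eV.

Now I turn to the look of the saddle point. The charges are IAO charges and the bond orders are of Wiberg's kind, in the IAO basis, at B3LYP-D3(BJ)/def2-SVP. I begin with the charge between the partners. Partner A has given up 0.03 e of charge at the transition state, and partner B has taken up 0.03 e of charge at the transition state. I check one atom and find S7 with a charge of -0.09 e at the reactant end of the path, then S7 with a charge of 0.05 e at the transition state.

On to the bonds. The new ones stand at a C8-C2 bond order of 0.29 and an S7-C1 bond order of 0.28. The old bonds of the partners show a C8-N3 bond order of 2.12 and a C2-C1 bond order of 1.59.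

I ask how the changes are shared out. Along the path the bonds change in one stage. C8-C2 and S7-C1 are about equally far along at the transition state, with a synchronicity of 1.00 at the transition state. The motion at the saddle point tells its own story. Of the stretching of the two forming bonds in the imaginary mode, C8-C2 makes up 75%.

One measure remains, the progress itself. The two forming bonds have made 30% of their change in bond order on average at the transition state. The blind forecast that the transition state would be central does not hold: this is an early transition state.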